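Question: in the step `CC(=O)[C:2]#[N+:7][N-:4]C.C1CC1[N:1]=[CH2:3]>>CC(=O)[C:2]1=[N:7][N:4](C)[CH2:3][N:1]1C1CC1`, what is each molecule, which bonds are new on the product side, and which are gone?

The step drawn here, read from left to right, is a 1,3-dipolar cycloaddition of a nitrile imine to an imine.

An acetyl group sits on C2, the carbon end of the nitrile imine, and a methyl group sits on N4, its nitrogen end. Between these two ends stands N7. The nitrile imine is a neutral molecule drawn with separated charges: N7 carries the formal positive charge and N4 the formal negative charge, and on the product side neither atom carries a formal charge. The imine has a cyclopropyl group on N1, and its other end, C3, is a methylene carbon. The left side holds these two separate molecules; the right side holds one molecule with a five-membered ring, which runs C2, N1, C3, N4, N7 and back to C2. C2-N1 is a new bond, joining the carbon that bears the acetyl group to the nitrogen that bears the cyclopropyl group. N4-C3 is also a new bond, joining the nitrogen that bears the methyl group to the methylene carbon. As drawn, no link between two atoms is lost outright. C2-N7, a triple bond in the nitrile imine, drops to a double bond. N1-C3, a double bond in the imine, drops to a single bond.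

Each reaction energy is the difference between the separate, relaxed molecules of the two sides: what the product side has, less what the reactant side has; a single level serves throughout, B3LYP-D3(BJ)/def2-SVP in the gas phase, for geometries and harmonic frequencies too; in this class two molecules become one. This step has an electronic reaction energy of -61.9 kcal/mol; with zero-point energy it stands at -56.8 kcal/mol: a correction of +5.1 kcal/mol. The correction is a change in zero-point energy, the energy that every vibration keeps even at absolute zero: one molecule made from two has more vibrations than the two had together. Over all 22,029 computed steps in which two molecules become one, whatever their class, none larger than 28 non-hydrogen atoms, the median correction is +4.5 kcal/mol, four in five from +3.4 kcal/mol to +5.6 kcal/mol; for a similar step of a class not counted here: add 4.5 kcal/mol to its electronic reaction energy; margin 1.1 kcal/mol. That margin comes from the classes counted, most of them cycloadditions, and holds less often outside them. +5.3 kcal/mol is the median correction of 49 counted steps of this one class; four in five of them lie from +4.6 kcal/mol to +6.3 kcal/mol; this step's own correction lies inside that range. The class's rule gives a further step's reaction energy with zero-point energy as its electronic reaction energy plus 5.3 kcal/mol, give or take 1.0 kcal/mol (how far that range reaches from its median); such a margin covers the correction alone and says nothing of how accurate either reaction energy is. Worked on this step, the rule by the count of molecules gives -57.4 kcal/mol; computed: -56.8 kcal/mol; 0.6 kcal/mol apart, inside the count's margin of 1.1 kcal/mol. By the class's median, -61.9 kcal/mol plus 5.3 kcal/mol, the estimate for this step is -56.6 kcal/mol: a gap of 0.2 kcal/mol to the computed -56.8 kcal/mol, inside the class's margin of 1.0 kcal/mol; here the class's rule comes nearer.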